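`C/[N+:7]([CH2-:2])=[CH:1]\[C:4](C)=O.C/[CH:9]=[CH:6]/CO`

On the alkene, C9 carries a methyl group and C6 carries a hydroxymethyl group. On the dipole, N7 carries a methyl group and a formal positive charge, C2 is a methylene end with a formal negative charge, and C1 carries the group that varies. The acetyl member is drawn here: `C/[N+:7]([CH2-:2])=[CH:1]\[C:4](C)=O.C/[CH:9]=[CH:6]/CO>>C[N:7]1[CH2:2][C@H:6](CO)[C@@H:9](C)[C@@H:1]1[C:4](C)=O`.

What happens to these atoms is the same in all four members. Two bonds form, C1-C9 and C2-C6, and the product holds a ring of five atoms: N7, C1, C9, C6 and C2.

What differs sits directly on a reacting atom, and the dipoles fall into two pairs as drawn. In the hydrogen member, `[CH2:1]=[N+:7]([CH2-:2])C`, and the methyl member, `[CH2-:2]/[N+:7](C)=[CH:1]/C`, the group on C1 holds no double bond. In the vinyl member, `C=C/[CH:1]=[N+:7](/[CH2-:2])C`, and the acetyl member, `[CH2-:2]/[N+:7](C)=[CH:1]/[C:4](C)=O`, a double bond stands next to C1: between two carbons in the vinyl group, between carbon and oxygen in the acetyl group, where C4 is the carbonyl carbon.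

How should these four barriers line up? The forecaster reasoned that the hydrogen member would be the least stabilised dipole and would have the lowest barrier. A methyl group on C1 should meet the methyl on C9 as C1-C9 forms, and that contact should raise the barrier. A vinyl group should extend the conjugation of the dipole and lower the separated dipole relative to the transition state, so its barrier should stand above that of methyl. The forecaster judged that the acetyl group would stabilise the dipole the most and would pull charge onto oxygen, and that the acetyl member would have the highest barrier.

The energies enter now: energies are given in electronic energy at ωB97M-V/def2-TZVP//B3LYP-D3(BJ)/def2-SVP in the gas phase and a barrier is counted from the separated molecules, unless something else is named. Next, the sequence of the four barriers.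

The blind forecast that the barriers would rise in the order the hydrogen member, the methyl member, the vinyl member and the acetyl member does not hold: in rising order of the barrier in electronic energy above the separated molecules at ωB97M-V/def2-TZVP//B3LYP-D3(BJ)/def2-SVP in the gas phase: the methyl member, -3.9 kcal/mol; the hydrogen member, -0.2 kcal/mol, and the vinyl member, 0.4 kcal/mol, about the same; the acetyl member, 6.1 kcal/mol. The calculation finds a range of 10.0 kcal/mol between the lowest and the highest value of the barrier in electronic energy above the separated molecules at ωB97M-V/def2-TZVP//B3LYP-D3(BJ)/def2-SVP in the gas phase in the series.

Which other quantity changes from member to member? Start with the whole step. In the calculation, in rising order of the reaction energy in electronic energy between the separate, relaxed molecules of the two sides at ωB97M-V/def2-TZVP//B3LYP-D3(BJ)/def2-SVP in the gas phase: the methyl member, -81.7 kcal/mol; the hydrogen member, -76.8 kcal/mol; the vinyl member, -73.5 kcal/mol; the acetyl member, -63.3 kcal/mol.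

Does the reaction energy go along with the barrier here?

Among the four members, in every pair that differs in both, the lower barrier in electronic energy above the separated molecules at ωB97M-V/def2-TZVP//B3LYP-D3(BJ)/def2-SVP in the gas phase goes with the lower reaction energy between the separate, relaxed molecules of the two sides.

Now the two forming bonds at the transition state. For the bond at C1, in rising order of the length of C1-C9 at the transition state: the hydrogen member, 2.29 Å; the methyl member, 2.34 Å; the acetyl member, 2.49 Å, and the vinyl member, 2.51 Å, about the same. For the bond at C2, in rising order of the length of C2-C6 at the transition state: the acetyl member, 2.21 Å; the vinyl member, 2.34 Å; the hydrogen member, 2.53 Å, and the methyl member, 2.53 Å, about the same.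

And the C2-C6 distance?

Among the four members, in every pair that differs in both, the lower barrier in electronic energy above the separated molecules at ωB97M-V/def2-TZVP//B3LYP-D3(BJ)/def2-SVP in the gas phase goes with the longer C2-C6 distance at the transition state; in one further pair the barrier differs though that distance does not.

Two further quantities come next: charges are IAO charges and bond orders are Wiberg bond orders in the IAO basis, at B3LYP-D3(BJ)/def2-SVP. On the position of the saddle point along the path, the transition state is early in all four members. Take the methyl member, where C2-C6 at the transition state of the methyl member, 2.53 Å, is longer than C1-C9, 2.34 Å. By the computed bond orders, C1-C9 and C2-C6 are about equally far along at the transition state of the methyl member.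

The remaining question is how charge sits on the two ends of the dipole. At the methylene end, in rising order of the charge on C2 at the transition state: the methyl member, -0.34 e, and the hydrogen member, -0.33 e, about the same; the vinyl member, -0.25 e; the acetyl member, -0.20 e. At the substituted end, in rising order of the charge on C1 at the transition state: the hydrogen member, -0.25 e; the acetyl member, -0.17 e; the vinyl member, -0.12 e; the methyl member, -0.08 e.

And the charge on C1?

Among the four members, in four of the five pairs that differ in both, the lower barrier in electronic energy above the separated molecules at ωB97M-V/def2-TZVP//B3LYP-D3(BJ)/def2-SVP in the gas phase goes with the less negative charge on C1 at the transition state, in the other one with the more negative.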